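Which bonds have to be made and broken between the labelled atoms in `CN(C)C(=O)[C:1]#[N+:9][S-:4].CC(C)(C)[C:2]#[CH:7]>>CN(C)C(=O)[c:1]1[n:9][s:4][c:2](C(C)(C)C)[cH:7]1`, and what stands at each reacting atom?

As drawn, from left to right, this step is a 1,3-dipolar cycloaddition of a nitrile sulfide to an alkyne.

Two bonds have to be made, C1-C7 and S4-C2, and no bond has to be broken outright. C1-N9 and C7-C2 stay in place as bonds: each is drawn as a triple bond among the reactants and as a ring bond in the product.

The nitrile sulfide `CN(C)C(=O)[C:1]#[N+:9][S-:4]` offers a chain of three reacting atoms. C1 is joined to N9 by the triple bond, and N9 is joined to S4 by a single bond. N9 carries the formal positive charge and S4 the formal negative charge. Besides N9, C1 has a second neighbour, the carbonyl carbon of a dimethylamide group, whose nitrogen bears two methyl groups.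

The alkyne `CC(C)(C)[C:2]#[CH:7]` offers two reacting atoms, the two ends of its triple bond. C2 is the substituted end and carries a tert-butyl group; C7 is the terminal end and carries one hydrogen.

The two new bonds pair the ends of the chain with the ends of the alkyne in one particular sense: S4 takes C2, the tert-butyl end, and C1 takes C7, the hydrogen end. The dimethylamide group and the tert-butyl group keep all their own bonds.

The product `CN(C)C(=O)[c:1]1[cH:7][c:2](C(C)(C)C)[s:4][n:9]1` holds a new five-membered ring of C1, N9, S4, C2 and C7 and carries no formal charges: C1 now bears the dimethylamide group, C2 the tert-butyl group and C7 its hydrogen.

B3LYP-D3(BJ)/def2-SVP, gas phase, for energies, geometries and harmonic frequencies alike; in this class two molecules meet at the saddle point, and both barriers count from the separated molecules. The energy that vibrations keep at absolute zero, the zero-point energy, differs between starting point and saddle point: that difference is added. 5.5 kcal/mol in electronic energy, 6.1 kcal/mol with zero-point energy: a correction of +0.6 kcal/mol. 337 reactions of the class are counted: their median correction is +0.5 kcal/mol, and four of five run from +0.3 kcal/mol to +0.8 kcal/mol. Among these reactions a correction of +0.5 kcal/mol brought the electronic barrier to the one with zero-point energy, within a margin of 0.3 kcal/mol, in at least four cases in five. For this reaction the sum is 6.0 kcal/mol, the computed barrier 6.1 kcal/mol: a gap of 0.1 kcal/mol, inside the margin.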